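`c1c(c(ccc1)OC)N1CC[N:7]([C@@H:5]2[CH2:3][CH2:6][CH2:4][C@H:2]([CH2:1]2)[n:8]2nnc3ccccc23)CC1`

I start with the neighbours. A piperazine ring hangs on C5 through N7, and its far nitrogen carries a methoxyphenyl group. A benzotriazole hangs on C2 through N8. C1 stands between those two carbons. Here is the drawing.

`c1c(c(ccc1)OC)N1CC[N:7]([C@@H:5]2[CH2:3][CH2:6][CH2:4][C@H:2]([CH2:1]2)[n:8]2nnc3ccccc23)CC1`

I trace the moving part: the ring C5-C3-C6-C4-C2-C1. The piperazine and the methoxyphenyl sit outside it, and I leave them aside for now.

The step is a cyclohexane ring leaving its chair. I check the two ring carbons that hold the substituents. In the chair, N7 on C5 is axial and N8 on C2 is equatorial. The path starts from this chair, which need not be the lower one. The ring begins as a chair and finishes as a twist-boat. A neural network potential named OrbMol v2 gave both energies and geometries.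

The forecaster saw the two substituents separated by C1 and judged that the starting chair already held some strain, with N7 pressing on the axial hydrogens across the ring. The benzotriazole on C2 seemed comfortable where it sat. The forecaster took the unsubstituted ring as a yardstick and reasoned that the axial amine lifted the start above what the bare ring offered. Twisting, it thought, carried N7 outward and released most of that strain on the way, and a well-chosen twist form gave both substituents outward sites, with the flat benzotriazole causing little hindrance. It therefore placed both the barrier and the end below the parent values. It held back part of that drop, as eclipsing at the saddle point still involved the substituted carbons and the axial form gained a little dispersion contact in the gas phase. The piperazine and the aryl group, it judged, merely followed along.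

Now I walk the path from the start. First the shape of the ring. The ring's puckering amplitude moves from 0.59 Å through 0.60 Å in the transition structure to 0.81 Å. Barriers start from the starting minimum, as gas-phase electronic energy, unless said otherwise. I get a barrier of 11.1 kcal/mol in electronic energy. One initial conformer stands behind the barrier. The same path gives a free energy barrier of 11.8 kcal/mol at 298 K (Grimme's treatment of low modes). Now I set the forecast beside the climb. On the barrier in electronic energy the forecaster said 9.5 kcal/mol, which is 1.6 kcal/mol too low. Then I turn to the end point. The end lies 5.6 kcal/mol above the start in electronic energy. In free energy at 298 K, the end minus the start is 6.0 kcal/mol. The guess for end minus start in electronic energy, 4.2 kcal/mol, was 1.4 kcal/mol too low. The potential stands in for ωB97M-V in def2-TZVPD. I add a return barrier of 5.5 kcal/mol in electronic energy. The step ends short of the opposite chair, which was left out.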